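At the reactant end of the path stands a single molecule, `C[C:2](C)([N:1]=[CH2:3])[CH2:9]O`. Its quaternary carbon C2 carries two methyl groups, the imine nitrogen N1 and the hydroxymethyl carbon C9. N1 is doubly bonded to the terminal methylene carbon C3, and H3 is one of the hydrogens on C3. The products are two fragments, `C[C:2](C)=[N+:1]=[CH-:3]` and methanol, `O[CH3:9]`. Reading one side against the other gives the list of changes. C2-C9 breaks, which frees the hydroxymethyl group from the quaternary carbon. C3-H3 breaks, which leaves C3 with one hydrogen and a formal negative charge. C9-H3 forms, and with it the departing carbon becomes the methyl carbon of methanol. C2-N1 rises to a double bond, so N1 ends with two double bonds and a formal positive charge. The hydrogen therefore has to travel from one end of the chain C3, N1, C2, C9 to the other, while the chain itself is cut at its far link.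

Several things are open. How high does the energy stand where the changes set in? Where on the path does the transition state lie? How far has each of the three bonds come at that place? Is the hydrogen there held by both carbons alike?

Two conventions are needed for the answers. For all that concerns the state of a bond, bond orders are Wiberg bond orders in the IAO basis. For the energies, energies are given in electronic energy at B3LYP-D3(BJ)/def2-SVP in the gas phase, unless something else is named, and a barrier is counted from the minimum at the reactant end of the path.

The place to look at near the start of the stretch is the link between the quaternary carbon and the hydroxymethyl group, and next to it the gap that H3 has to cross. In the calculation, 2% into the stretch of the path in which the bonds change, the electronic energy at B3LYP-D3(BJ)/def2-SVP in the gas phase stands at 30.7 kcal/mol above the minimum at the reactant end of the path; C9-H3 is 2.22 Å long (bond order 0.01), C3-H3 is 1.11 Å long (0.92), C2-C9 is 1.99 Å long (0.82).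

The next thing to look at is the hydrogen itself, namely its distance to the carbon it leaves and to the carbon it joins, along with the separation of the two heavy-atom fragments. As for the location of the saddle point, the transition state lies at 63% of the stretch of the path in which the bonds change. At this place, 63% into the stretch of the path in which the bonds change, the electronic energy at B3LYP-D3(BJ)/def2-SVP in the gas phase stands at 78.6 kcal/mol above the minimum at the reactant end of the path; C9-H3 is 1.44 Å long (bond order 0.44), C3-H3 is 1.35 Å long (0.51), C2-C9 is 2.52 Å long (0.30). On the two bonds to the hydrogen, at the transition state, C9-H3 and C3-H3 are about equally far along. On the shape of the profile, the path has a single stage.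

What remains is the height of the climb. The path's own energy scale yields a 78.6 kcal/mol barrier in electronic energy above the minimum at the reactant end of the path at B3LYP-D3(BJ)/def2-SVP in the gas phase. A single-point energy on the same geometries gives an 86.6 kcal/mol barrier in electronic energy above the minimum at the reactant end of the path at ωB97M-V/def2-TZVP//B3LYP-D3(BJ)/def2-SVP in the gas phase.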